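Which bonds change when you go through this step, `[Rh+2:2]<-1<-2<-3<-4(<-[cH-]5[cH]4[cH]1[cH]2[cH]53)(<-[n:1]1c([nH]c(=O)c(c1-c1occ[cH:4]1)C#N)SC[C@H]1OC1)[O:5]C(=[O:6])C(C)(C)C>>[Rh+2:2]<-1<-2<-3<-45(<-[cH-]6[cH]1[cH]4[cH]3[cH]62)(<-[n:1]1c([nH]c(c(c1-c1[c:4]5cco1)C#N)=O)SC[C@H]1OC1)<-[O:5]=C(C(C)(C)C)[OH:6]`? In the drawing Rh2-C4 and H4-O6 form while C4-H4 breaks. What happens here is a metalation of an aromatic carbon by rhodium, with the proton passed to a bound carboxylate. What sits on the metal? At the start Rh2 carries cyclopentadienyl and pivalate, and the ring nitrogen N1 is bonded there too. O5 ties the pivalate to the metal, while O6 stands free. The furan ring holding C4 sits on the ring carbon next to N1. At the start C4 is within reach of Rh2, a contact that is not drawn. The source of structures and energies is OrbMol v2, a neural network potential. The complex is a cation with one charge, computed without a counterion. This is one step of the cycle, from a complex taken as already formed. Opening the carboxylate chelate comes before this step and is not in the barrier.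

The forecaster had the kind of step, the drawing and a short note on the start, and no number, and began from a cationic, electron-poor rhodium whose bare cyclopentadienyl ring left the metal electrophilic. The forecaster reasoned that N1 anchored the substrate and held the furan carbon C4 against rhodium, so that much of the cost of bringing the bond to the metal was already paid. O6, free and made fairly basic by the tert-butyl group, could reach H4 through a ring-shaped arrangement, and the forecaster saw the electron-rich furan carbon and its reasonably acidic hydrogen as favouring cleavage. The forecaster counted the main costs as twisting the furan towards the plane of the pyrimidine and tilting the carboxylate, and settled on a modest barrier. For the energy change, the forecaster weighed a strong rhodium-aryl bond gained against a good anionic oxygen donor turned into a weakly bound neutral acid, added some strain from the fused ring, and judged the step nearly thermoneutral, slightly downhill. The forecaster pictured the saddle as roughly central with the proton in transit, C4-H4 clearly stretched and the bond from Rh2 to C4 already almost formed.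

Now for the calculation: what happens at the carbon? Rh2-C4 goes from 2.48 Å through 2.18 Å at the transition state to 2.01 Å, and the guess for Rh2-C4 at the transition state, 2.20 Å, came out 0.02 Å too long. And the hydrogen? In the reactant form C4-H4 is 1.08 Å, at the transition state 1.29 Å, and the guess for C4-H4 in the transition state, 1.36 Å, ended up 0.07 Å too long. H4-O6 is 1.35 Å in the transition state and 0.98 Å in the product form, and the angle C4-H4-O6 measures 170° at the transition state. Rh2-N1 goes from 2.11 Å in the reactant form to 2.13 Å in the transition structure and to 2.14 Å in the product form. At the transition state Rh2-O5 is 2.06 Å; it is 2.02 Å in the reactant form and 2.13 Å in the product form. The angle O5-Rh2-C4 is 98° in the transition structure.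

OrbMol v2 approximates ωB97M-V/def2-TZVPD, and a small network trained at that level on like steps corrected the electronic energies. Electronic energies contain no zero-point energy, and a hydrogen moves in this step. Barriers start from the starting form, in gas-phase electronic energy. The step has a barrier that comes to 8.3 kcal/mol. The barrier rests on a single initial conformer. The guess of 11.0 kcal/mol for the barrier lay 2.7 kcal/mol too high. Where does the step end? Counted from the start, the final form is 11.6 kcal/mol lower, which leaves a barrier that comes to 19.9 kcal/mol for the way back. The guess for end minus start, -2.0 kcal/mol, turned out 9.6 kcal/mol too high.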